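`C[n:2]1[n:6][c:3]([CH3:5])[cH:8][cH:1]1`

I start with the bonds. C5-N6 forms. C3-C5 breaks. N2-N6 breaks. That is the whole list of bonds made and broken, and I take it through the structures one atom at a time.

The reactant is `C[n:2]1[n:6][c:3]([CH3:5])[cH:8][cH:1]1`. It is a five-membered ring with two neighbouring nitrogens, N2 and N6. N2 carries a methyl group. C3 carries the methyl carbon C5. C8 and C1 complete the ring.

Now I open it. N2-N6 breaks, so the ring is gone and a chain remains. The chain runs N2, C1, C8, C3, N6. The methyl carbon C5 leaves C3 and lands on the neighbouring N6. It is a shift from one atom to the next atom.

I write the product: `C[N:2]=[CH:1][CH:8]=[C:3]=[N:6][CH3:5]`. As drawn, N2-C1 is a double bond, C1-C8 is a single bond, and C3 holds two double bonds, one to C8 and one to N6. N6 now carries C5. Both ends of the chain are nitrogens with a methyl group each.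

Everything happens in one step with one saddle point. I fix the conventions now: the level is B3LYP-D3(BJ)/def2-SVP in the gas phase and the energies are given in electronic energy, unless something else is named; a barrier is counted from the minimum at the reactant end of the path. The saddle point and the minima on both sides were optimised there, and the other levels are single points on those geometries.

What is open? How high is the barrier at the geometry's own level? What do the other levels give for it? What does the dispersion term do to it?

I take the barriers in order of the level names: on the geometries optimised at B3LYP-D3(BJ)/def2-SVP, the saddle point's and those of the minima on both sides, the barrier in electronic energy above the minimum at the reactant end of the path in the gas phase comes to 95.4 kcal/mol at B3LYP-D3(BJ)/def2-SVP, 94.8 kcal/mol at B3LYP/def2-SVP and 91.7 kcal/mol at M06-2X/def2-TZVP.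

Next the reaction energies. The geometry's own level gives a 36.1 kcal/mol reaction energy in electronic energy between the minima at the two ends of the path at B3LYP-D3(BJ)/def2-SVP in the gas phase. The same method minus the dispersion term gives a 34.5 kcal/mol reaction energy in electronic energy between the minima at the two ends of the path at B3LYP/def2-SVP//B3LYP-D3(BJ)/def2-SVP in the gas phase. The third entry is a 36.2 kcal/mol reaction energy in electronic energy between the minima at the two ends of the path at M06-2X/def2-TZVP//B3LYP-D3(BJ)/def2-SVP in the gas phase.

Now the shifts of the barrier. For the dispersion term, at B3LYP-D3(BJ)/def2-SVP, in electronic energy, the D3(BJ) dispersion term moves the barrier, counted from the minimum at the reactant end of the path, by 0.6 kcal/mol, which counts as about the same. For the remaining level, set against B3LYP-D3(BJ)/def2-SVP, M06-2X/def2-TZVP//B3LYP-D3(BJ)/def2-SVP lowers the barrier, counted from the minimum at the reactant end of the path, by 3.7 kcal/mol, both in electronic energy in the gas phase.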